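Consider what a forecaster had in hand for this case: the two structures, the bonds that change, the level, the medium and the question asked. It had no number of the calculation, whether energy, length or bond order. The reaction as drawn is `c1cc([C:1]([CH:9]=[C:2]=[O:6])=[O:8])ccn1.C[C:5]#[C:7]C>>C[c:5]1[o:8][c:1](-c2ccncc2)[cH:9][c:2](=[O:6])[c:7]1C`. As drawn, from left to right, this step is a [4+2] cycloaddition of an alpha-oxoketene with an alkyne to a 4H-pyran-4-one. Partner A is `[O:6]=[C:2]=[CH:9][C:1](=[O:8])c1ccncc1`, which bears C1, C2, O6, O8 and C9, and partner B is `C[C:5]#[C:7]C`, which bears C5 and C7.

The drawing can be read directly. In partner A, the ketene carbon C2 carries O6 and is joined through C9 to C1, and C1 carries O8 and a pyridine ring. Partner B offers C5 and C7, the two carbons of its triple bond, each with a methyl group. Two bonds form, O8-C5 and C2-C7. The drawn product holds a six-membered ring with one ring oxygen.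

The forecaster pictured partner A as a four-atom unit running from O8 through C1 and C9 to C2. It reasoned that C2 would be the electrophilic end of this unit. The forecaster expected the approach of C7 to C2 to dominate. It judged O8 to be only weakly nucleophilic, and it expected the bond to C5 to trail well behind. So the carbon-carbon distance should be fairly short at the transition state, while the oxygen-carbon distance should still be long. The forecaster argued that an alkyne should be a poorer partner than an alkene because its linear triple bond would have to bend. It inferred the height of the barrier from this bending and from the added cost of the alkyl substituents on approach. The forecaster judged the step strongly exothermic. It concluded that the transition state would be central, with one bond partly formed and the other far from formed.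

The level is ωB97M-V/def2-TZVP//B3LYP-D3(BJ)/def2-SVP in the gas phase and the energies are given in electronic energy, unless something else is named; a barrier is counted from the complex of the two partners. For the frontier orbitals of the two partners, the gap from the HOMO of partner B to the LUMO of partner A at B3LYP-D3(BJ)/def2-SVP, 4.4 eV, is smaller than the gap from the HOMO of partner A to the LUMO of partner B at B3LYP-D3(BJ)/def2-SVP, 8.8 eV. The climb to the saddle point can be divided into what each partner pays in distortion and what the two recover in interaction. The 25.7 kcal/mol of electronic energy to distort partner A, the 12.7 kcal/mol of electronic energy to distort partner B and the electronic interaction energy of -25.8 kcal/mol between them add up to the barrier of 12.6 kcal/mol in electronic energy above the separated molecules at B3LYP-D3(BJ)/def2-SVP in the gas phase. Of the two distortions, the electronic distortion energy of partner B at B3LYP-D3(BJ)/def2-SVP in the gas phase, 12.7 kcal/mol, is smaller than that of partner A, 25.7 kcal/mol. The climb itself comes out as a 26.3 kcal/mol barrier in electronic energy above the complex of the two partners at ωB97M-V/def2-TZVP//B3LYP-D3(BJ)/def2-SVP in the gas phase. The blind forecast of 24.0 kcal/mol for the barrier in electronic energy above the complex of the two partners at ωB97M-V/def2-TZVP//B3LYP-D3(BJ)/def2-SVP in the gas phase came out 2.3 kcal/mol too low. Over the whole step the calculation has a -50.0 kcal/mol reaction energy in electronic energy between the minima at the two ends of the path at ωB97M-V/def2-TZVP//B3LYP-D3(BJ)/def2-SVP in the gas phase.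

Now the geometry of the saddle point, one forming bond at a time. The optimised structure has O8-C5 measuring 2.41 Å at the transition state. The forecast of 2.65 Å for O8-C5 came out 0.24 Å too long. For comparison, the calculation has O8-C5 measuring 1.37 Å at the product end of the path. The carbon-carbon contact shows C2-C7 measuring 1.86 Å at the transition state. The forecast of 2.10 Å for C2-C7 came out 0.24 Å too long. The comparison here is C2-C7 measuring 1.48 Å at the product end of the path.

The electronic side of the same structure comes next. Bond orders are Wiberg bond orders in the IAO basis and charges are IAO charges, at B3LYP-D3(BJ)/def2-SVP. The two forming bonds stand at an O8-C5 bond order of 0.10 at the transition state and a C2-C7 bond order of 0.49. The frame of partner A shows an O8-C1 bond order of 1.60, a C1-C9 bond order of 1.22 and a C9-C2 bond order of 1.40. At the ketene end stands an O6-C2 bond order of 1.83, and partner B has a C5-C7 bond order of 2.29. Charge has moved as well: partner A has taken up 0.33 e of charge at the transition state, and partner B has given up 0.33 e of charge at the transition state. Atom by atom, C5 goes from -0.06 e on C5 at the reactant end of the path to 0.16 e on C5 at the transition state.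

How far have the two bonds come? O8-C5 stands at 10% of its change in bond order, and C2-C7 stands at 46% of its change in bond order. On average the two forming bonds stand at 28% of their change in bond order, with a synchronicity of 0.34 at the transition state. On the position of the saddle point along the path, the blind forecast that the transition state would be central does not hold: the saddle point is early.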